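`F[C:3]1=[C:5](Cl)[O:8][C:4](=[O:10])[C:9]1=[O:7]>>[O+:10]#[C-:4].F[C:3]([C:5](Cl)=[O:8])=[C:9]=[O:7]`

`Fc1ccc([C:5]2=[C:3](F)[C:9](=[O:7])[C:4](=[O:10])[O:8]2)cc1>>[O+:10]#[C-:4].Fc1ccc([C:5](=[O:8])[C:3](F)=[C:9]=[O:7])cc1`

Each of the two reactions drawn here, read from left to right, is a loss of carbon monoxide from a furan-2,3-dione to an alpha-oxoketene.

The chloro member carries a chlorine atom on C5, and the 4-fluorophenyl member carries a benzene ring on C5, with a fluorine para to that link: this is the one change between the two structures. Each starting molecule is a five-membered ring of C3, C5, O8, C4 and C9, with O8 as the ring oxygen. C4 is a carbonyl carbon bearing O10, and it is bonded to O8 and to C9. C9 is a carbonyl carbon bearing O7. C3 bears a fluorine and is double-bonded to C5.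

In both reactions two bonds break, O8-C4 and C4-C9, and none forms. C4 and O10 leave the ring as carbon monoxide, and what remains is an open chain. O8-C5 rises to a double bond, C3-C5 drops to a single bond, C9-C3 rises to a double bond, and C4-O10 rises to a triple bond.

The changed group sits on C5. This atom is at neither end of a breaking bond, but it is bonded to O8, which is one end of O8-C4.

The second product in each reaction is a ketene, with C3, C9 and O7 as the ketene unit. C3 keeps its fluorine, and C5 is now a carbonyl carbon bearing O8 and still holding the chloro or 4-fluorophenyl group.

Electronic energy and the gas phase apply to every barrier here; the zero of both barriers is the reactant at its lowest located minimum; no lower barrier is named where the two lie within 1.0 kcal/mol; each structure is the one optimised at B3LYP-D3(BJ)/def2-SVP, whatever the level of its energy.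

At M06-2X/def2-TZVP the barrier is 23.0 kcal/mol for the chloro member and 35.0 kcal/mol for the 4-fluorophenyl member; between the two lies a gap of 12.0 kcal/mol, the chloro member being the lower.

The chloro member's barrier stands at 22.1 kcal/mol and the 4-fluorophenyl member's at 33.2 kcal/mol at ωB97M-V/def2-TZVP; between the two lies a gap of 11.1 kcal/mol, the chloro member being the lower.

With the change of level the chloro member's barrier moves by -0.9 kcal/mol and the 4-fluorophenyl member's by -1.8 kcal/mol; with its sign, as the 4-fluorophenyl member's barrier less the chloro member's, the gap reads +12.0 kcal/mol and then +11.1 kcal/mol: a move of 0.9 kcal/mol.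

Over 391 counted pairs, made of 284 reactions of this class, the same change of level moves a barrier by 1.2 kcal/mol in the median and a pair's gap by 0.2 kcal/mol, sizes without sign; eight of ten gaps move by 0.6 kcal/mol or less; of the 226 pairs with a called gap at M06-2X/def2-TZVP the order is the same at ωB97M-V/def2-TZVP for 213, the other way round for none and too close to call for 13; the class's count takes in this pair too.

Turning to a further pair of the class, what the gap is at M06-2X/def2-TZVP serves as the estimate at ωB97M-V/def2-TZVP, and eight of ten stay within 0.6 kcal/mol of that; a single barrier is another matter: its median move, 1.2 kcal/mol, is at least twice the gap's, 0.2 kcal/mol; these numbers are on the change of level alone, not on how true either level is.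

The gap of this pair moves by 0.9 kcal/mol, which lies beyond the 0.6 kcal/mol that covers eight cases of ten; the pair's order holds: the chloro member has the lower barrier at M06-2X/def2-TZVP and at ωB97M-V/def2-TZVP.

How often such an estimate holds was counted on some computed cases of the class; for further cases it may hold less often.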